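The forecaster's first thought on seeing the two molecules was that four atoms of one should join two atoms of the other in a single ring closure. I retell that reasoning before I look at any number.

What do the drawings say? `[CH2:6]=[CH:8][CH:3]=[O:2].CCO[CH:9]=[CH2:1]>>CCO[C@H:9]1[O:2][CH:3]=[CH:8][CH2:6][CH2:1]1` is the whole step. I commit to names now: partner A is `[CH2:6]=[CH:8][CH:3]=[O:2]`, which bears O2, C3, C6 and C8, and partner B is `[CH2:1]=[CH:9]OCC`, which bears C1 and C9. Two new bonds are needed. C6-C1 forms. O2-C9 forms. The product `CCO[C@@H]1CCC=CO1` holds a ring of six atoms, one of them an oxygen.

Now the reasoning. The forecaster argued that the ethoxy oxygen on C9 would push electron density toward C1. It reasoned that C6 should be the carbon of the other molecule that takes up electrons most readily. From that the forecaster expected the carbon-carbon contact to be the stronger of the two. The forecaster thought that C6 and C1 would stand close at the saddle point, though still beyond a single bond. The oxygen-carbon contact was expected to be the weaker one. The forecaster reasoned that the ethoxy oxygen could steady a growing positive charge on C9, so that this second distance should stay long. For the barrier, the forecaster assumed a good electronic match between the two molecules, and it thought that the climb would come out below that of a plain hydrocarbon cycloaddition. It reasoned also that no catalyst would help the carbonyl group, so the climb should not vanish. The forecaster argued that attraction between the approaching molecules would pay back part of the cost. With both new distances long, the forecaster pictured a geometry that would look like two molecules in contact and not like a closed ring.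

That is the forecast. Now I go through the calculation, one item at a time.

I start with geometry. At the optimised saddle point the reacting atoms form a ring of six atoms, in the endo arrangement, with a single imaginary frequency of 466i cm-1. The carbon-carbon contact comes up as C6-C1 at 1.95 Å at the transition state. On that distance, the forecast of 2.05 Å for C6-C1 was 0.10 Å too long, which counts as a hit. The end point of this bond is C6-C1 at 1.53 Å at the product end of the path.

Next, the other contact. I find O2-C9 at 2.50 Å at the transition state. The forecast of 2.65 Å for O2-C9 was 0.15 Å too long, which counts as a hit. In the finished ring the calculation has O2-C9 at 1.44 Å at the product end of the path.

Which of the two moves in the imaginary mode? C6-C1 makes up 91% of the stretching of the two forming bonds in the imaginary mode.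

Now the orbitals, one look only. The gap from the HOMO of partner A to the LUMO of partner B at B3LYP-D3(BJ)/def2-SVP, 7.9 eV, is larger than the gap from the HOMO of partner B to the LUMO of partner A at B3LYP-D3(BJ)/def2-SVP, 4.0 eV. A definition is due here: by bond order is meant the Wiberg bond order in the IAO basis, by charge the IAO charge, at B3LYP-D3(BJ)/def2-SVP. Charge moves accordingly: partner B has given up 0.30 e of charge at the transition state.

Now energy. A convention is needed before anything else: energies are given in electronic energy at ωB97M-V/def2-TZVP//B3LYP-D3(BJ)/def2-SVP in the gas phase, unless something else is named, and a barrier is counted from the separated molecules. The geometry level itself has a barrier in electronic energy above the separated molecules at B3LYP-D3(BJ)/def2-SVP in the gas phase that comes to 10.7 kcal/mol. It splits into parts: the 17.9 kcal/mol of electronic energy to distort partner A, the 11.5 kcal/mol of electronic energy to distort partner B and the electronic interaction energy of -18.7 kcal/mol between them add up to the barrier of 10.7 kcal/mol in electronic energy above the separated molecules at B3LYP-D3(BJ)/def2-SVP in the gas phase. What does the closed ring return? The computed answer is a reaction energy of -33.7 kcal/mol in electronic energy between the separate, relaxed molecules of the two sides at ωB97M-V/def2-TZVP//B3LYP-D3(BJ)/def2-SVP in the gas phase. Then the number I was after, a barrier in electronic energy above the separated molecules at ωB97M-V/def2-TZVP//B3LYP-D3(BJ)/def2-SVP in the gas phase that comes to 17.9 kcal/mol. As to this height, the blind forecast of 16.0 kcal/mol for the barrier in electronic energy above the separated molecules at ωB97M-V/def2-TZVP//B3LYP-D3(BJ)/def2-SVP in the gas phase was 1.9 kcal/mol too low, which counts as a hit.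

One question is left: how far have the bonds come at the saddle point? I take the bonds one by one. C6-C1 stands at 52% of its change in bond order at the transition state. O2-C9 stands at 16% of its change in bond order. For the pair, the two forming bonds have made 34% of their change in bond order on average. Where that places the saddle point along the path: the blind forecast that the transition state would be early holds: the transition state is early.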